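The reaction as drawn is `C[C:7]([CH3:8])=[CH:1][C-:2](C)[N+:6]#[C:9]c1ccoc1>>C[C:7](=[CH2:8])/[CH:1]=[C:2](C)\[N:6]=[CH:9]\c1ccoc1`. The reactant carries a formal negative charge on C2 and a formal positive charge on N6. C2 bears a methyl group and is joined to C1. C1 is joined to C7, which holds two methyl groups, and one of these is C8, the carbon that carries H8. At the other end of the chain, N6 is joined to C9, and C9 bears a furan ring through one of its ring carbons. As drawn, from left to right, this step is a [1,6] shift of hydrogen from a methyl group, cis to the dipole on the far carbon of the vinyl group, to the nitrile carbon of a C-vinyl nitrile ylide, giving a 2-azatriene. H8-C8 breaks and H8-C9 forms. C8-C7 rises to a double bond, C1-C2 rises to a double bond, C7-C1 drops to a single bond, and N6-C9 drops to a double bond.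

How high is the barrier to this shift? From which point is it counted, and how does its value respond when the structures stay fixed and the level of theory changes? The setting, unless another is named: electronic energy, ωB97M-V/def2-TZVP//B3LYP-D3(BJ)/def2-SVP, the gas phase, with a barrier measured from the reactant at its lowest located minimum. On this count, the calculation finds a barrier that comes to 15.3 kcal/mol in electronic energy above the reactant at its lowest located minimum at ωB97M-V/def2-TZVP//B3LYP-D3(BJ)/def2-SVP in the gas phase.

The same saddle point can be counted from a second starting point, the minimum that the path itself reaches at its reactant end. From there, the shift has a barrier that comes to 13.5 kcal/mol in electronic energy above the minimum at the reactant end of the path at ωB97M-V/def2-TZVP//B3LYP-D3(BJ)/def2-SVP in the gas phase.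

Now the levels of theory, side by side on one set of structures: with the saddle point and the minima on both sides kept as optimised at B3LYP-D3(BJ)/def2-SVP, the barrier in electronic energy above the reactant at its lowest located minimum in the gas phase comes to 11.9 kcal/mol at B3LYP-D3(BJ)/def2-SVP, 12.3 kcal/mol at B3LYP-D3(BJ)/6-31G(d), 10.3 kcal/mol at PBE0-D3(BJ)/def2-SVP, 11.2 kcal/mol at PBE0-D3(BJ)/def2-TZVP and 15.3 kcal/mol at ωB97M-V/def2-TZVP. Each of three levels can then be placed beside the level of the geometries. For the first, set against B3LYP-D3(BJ)/def2-SVP, B3LYP-D3(BJ)/6-31G(d)//B3LYP-D3(BJ)/def2-SVP moves the barrier, counted from the reactant at its lowest located minimum, by 0.4 kcal/mol: the two values count as about the same; both barriers are in electronic energy in the gas phase. For the second, set against B3LYP-D3(BJ)/def2-SVP, PBE0-D3(BJ)/def2-SVP//B3LYP-D3(BJ)/def2-SVP lowers the barrier, counted from the reactant at its lowest located minimum, by 1.6 kcal/mol; both barriers are in electronic energy in the gas phase. For the third, set against B3LYP-D3(BJ)/def2-SVP, PBE0-D3(BJ)/def2-TZVP//B3LYP-D3(BJ)/def2-SVP moves the barrier, counted from the reactant at its lowest located minimum, by 0.7 kcal/mol: the two values count as about the same; both barriers are in electronic energy in the gas phase.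

Where does the step lead? The product, `[CH2:8]=[C:7](C)/[CH:1]=[C:2](C)\[N:6]=[CH:9]\c1ccoc1`, has a methylene end at C8, and C9 now carries the former H8 beside the furan ring. The step has a reaction energy of -24.0 kcal/mol in electronic energy between the minima at the two ends of the path at ωB97M-V/def2-TZVP//B3LYP-D3(BJ)/def2-SVP in the gas phase. The path carries a reaction energy of -18.8 kcal/mol in electronic energy between the minima at the two ends of the path at B3LYP-D3(BJ)/def2-SVP in the gas phase.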